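Start with the drawing: `C/[CH:10]=[CH:4]/C.CC(C)[C:1](=[O:2])[O:7][OH:8]>>C[C@@H:10]1[C@@H:4](C)[O:8]1.CC(C)[C:1]([OH:2])=[O:7]`. C10 and C4 are the alkene carbons, and here each carries a methyl group. The other alkene, `C/[CH:10]=[CH:4]/CC#N`, keeps the methyl group on C10 and has a cyanomethyl group on C4. The peracid is the same in both. C10-O8, C4-O8 and H8-O2 form, while O8-H8 and O8-O7 break. The changed group sits directly on a reacting atom, C4, with one saturated carbon between the cyano group and that atom.

From the structures one would expect the peracid oxygen to act as an electrophile. The barrier should then depend mainly on how electron-rich the double bond is. The forecaster reasoned that the cyano group would pull electron density through the saturated carbon. That pull should be weakened by the carbon in between, but it should still work toward a higher barrier. The forecaster expected the methyl member to have the lower barrier and guessed the size of the gap.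

Unless something else is named, an energy here is an electronic energy at ωB97M-V/def2-TZVP on geometries from B3LYP-D3(BJ)/def2-SVP in the gas phase and a barrier is counted from the separated molecules. The blind forecast that the methyl member would have the lower barrier holds: the barrier in electronic energy above the separated molecules at ωB97M-V/def2-TZVP//B3LYP-D3(BJ)/def2-SVP in the gas phase for the methyl member, 21.5 kcal/mol, is lower than that for the cyanomethyl member, 24.3 kcal/mol. On the size of the gap, the blind forecast of 1.5 kcal/mol for the gap by which the methyl member would lie below the other, both barriers taken in electronic energy above the separated molecules at ωB97M-V/def2-TZVP//B3LYP-D3(BJ)/def2-SVP in the gas phase, came out 1.3 kcal/mol too small, which counts as a hit. Read as the effect of the swap at C4, the barrier in electronic energy above the separated molecules at ωB97M-V/def2-TZVP//B3LYP-D3(BJ)/def2-SVP in the gas phase of the cyanomethyl member lies 2.8 kcal/mol above that of the methyl member.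

Now the transition states, one bond at a time. By bond order is meant the Wiberg bond order in the IAO basis, by charge the IAO charge, at B3LYP-D3(BJ)/def2-SVP. The transition state is early in both members. The place to start is the bond that closes onto the changed carbon. For C4-O8, the share of its change in bond order that C4-O8 has made at the transition state of the methyl member, 31%, is smaller than that at the transition state of the cyanomethyl member, 37%. The partner bond on the unchanged side is C10-O8. At the transition state of the methyl member, C10-O8 and C4-O8 are about equally far along.

Next, the oxygen framework and the moving proton, taking the methyl member alone. At the transition state of the methyl member, C4-O8 is further along than O8-H8, and at the transition state of the methyl member, O8-H8 is less advanced than O8-O7. At the transition state of the methyl member, O8-O7 is further along than H8-O2.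

Same questions for the cyanomethyl member. At the transition state of the cyanomethyl member, O8-H8 is less advanced than C4-O8, and at the transition state of the cyanomethyl member, O8-H8 is less advanced than O8-O7. O8-O7 is further along than H8-O2 at the transition state of the cyanomethyl member.

Across the remaining bonds and the charges on the reacting atoms, the two members are about the same in the share of its change in bond order that C10-O8 has made, the share of its change in bond order that H8-O2 has made, the share of its change in bond order that O8-H8 has made, the share of its change in bond order that O8-O7 has made, the charge on C10, the charge on C4, the charge on O8, the charge on H8, the charge on O7 and the charge on O2, all at the transition state.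

At the product end, with `C[C@H]1O[C@@H]1C` and `C[C@H]1O[C@@H]1CC#N` formed beside `CC(C)C(=O)O`, the reaction energy in electronic energy between the separate, relaxed molecules of the two sides at ωB97M-V/def2-TZVP//B3LYP-D3(BJ)/def2-SVP in the gas phase for the methyl member, -51.8 kcal/mol, and that for the cyanomethyl member, -50.8 kcal/mol, are about the same.

One last pair of barriers: the barrier in electronic energy above the separated molecules at B3LYP-D3(BJ)/def2-SVP in the gas phase for the cyanomethyl member, 12.4 kcal/mol, is higher than that for the methyl member, 10.2 kcal/mol.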